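In `c1ccc(C[N:4]=[N+:6]=[N-:3])cc1.COC[CH:8]=[CH2:7]>>COC[C@H:8]1[N:4](Cc2ccccc2)[N:6]=[N:3][CH2:7]1`, N4-C8 and N3-C7 form, N4-N6 and C8-C7 each drop to a single bond, and no bond breaks outright. As drawn, from left to right, this step is a 1,3-dipolar cycloaddition of an azide to an alkene. On the left stands benzyl azide, `[N-:3]=[N+:6]=[N:4]Cc1ccccc1`, with a chain of three nitrogen atoms in the order N4, N6, N3. N4 carries the benzyl group through its methylene carbon, N6 bears the formal positive charge, and N3, at the free end of the chain, bears the formal negative charge. Its partner is allyl methyl ether, `[CH2:7]=[CH:8]COC`, in which C8 and C7 are the two alkene carbons. C7 is a terminal methylene carbon with two hydrogens, and C8 carries one hydrogen and the methoxymethyl group. On the right stands a single neutral molecule, `COC[C@@H:8]1[CH2:7][N:3]=[N:6][N:4]1Cc1ccccc1`, a triazoline with a five-membered ring made up of N4, N6, N3, C7 and C8. The new connections join the benzyl-bearing nitrogen to the alkene carbon with the methoxymethyl group, and the free end of the azide to the methylene carbon. The double bond of the ring lies between N6 and N3, and the product is drawn with no formal charges. In the ring, N4 has the benzyl group as its third neighbour, beside N6 and C8. C8 is a stereocentre in the product, drawn as one configuration, with N4, C7, the methoxymethyl group and a hydrogen as its four neighbours.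

By reaction energy is meant the difference between the separate, relaxed molecules of the two sides; only the level of the energy changes: the geometries are those of B3LYP-D3(BJ)/def2-SVP; electronic energies in the gas phase are used throughout. From M06-2X/def2-TZVP to ωB97M-V/def2-TZVP this step's reaction energy goes from -31.7 kcal/mol to -35.2 kcal/mol; that is a shift of -3.5 kcal/mol. For this class (636 counted steps), the median shift is -3.4 kcal/mol and eight of ten fall between -4.0 kcal/mol and -2.8 kcal/mol; this step, one of those counted, lies inside that span. Given a further step of the class, take 3.4 kcal/mol off its reaction energy at M06-2X/def2-TZVP to estimate the one at ωB97M-V/def2-TZVP, allowing 0.6 kcal/mol, that span's farthest reach from its median; that margin is on the change of level alone. Worked on this step, -31.7 kcal/mol less 3.4 kcal/mol makes -35.1 kcal/mol; the value computed at ωB97M-V/def2-TZVP is -35.2 kcal/mol, a gap of 0.1 kcal/mol, inside the margin.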